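`O=[S@:3]1[CH2:1][C:5](c2cccc(C(F)(F)F)c2)=[CH:2][CH2:4][O:9]1`

Two bonds have to be broken, C1-S3 and C4-O9, and none has to be made between atoms that stand apart in the reactant: `O=[S@:3]1[CH2:1][C:5](c2cccc(C(F)(F)F)c2)=[CH:2][CH2:4][O:9]1>>O=[S:3]=[O:9].FC(F)(F)c1cccc([C:5](=[CH2:1])[CH:2]=[CH2:4])c1`. As drawn, from left to right, this step is a retro-hetero-Diels-Alder loss of sulfur dioxide from a sultine to a diene.

The reactant `O=[S@:3]1[CH2:1][C:5](c2cccc(C(F)(F)F)c2)=[CH:2][CH2:4][O:9]1` is a six-membered ring built from S3, C1, C5, C2, C4 and O9. The sulfur S3 is drawn as a stereocentre. It carries a doubly bonded oxygen outside the ring, an atom without a label, and its two ring neighbours are the methylene carbon C1 and the ring oxygen O9. On its other side O9 is bonded to a second methylene carbon, C4. The two methylene carbons are linked through C5 and C2, which share the one double bond of the ring as drawn. C2 bears a single hydrogen. C5 bears no hydrogen and carries a phenyl ring with a trifluoromethyl group at the meta position. That substituted phenyl ring is drawn unchanged on both sides of the reaction.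

Breaking C1-S3 and C4-O9 opens the ring at two places and leaves two separate molecules. In one, O9-S3 rises to a double bond, and S3 now bears two doubly bonded oxygens and no carbon: this is sulfur dioxide, `O=S=O`. In the other, C1-C5 rises to a double bond, C2-C4 rises to a double bond and C5-C2 drops to a single bond. The result is the open-chain diene `[CH2:4]=[CH:2][C:5](=[CH2:1])c1cccc(C(F)(F)F)c1`, with C1 and C4 as its terminal methylene ends.

Electronic energies in the gas phase, barriers from the reactant at its lowest located minimum; both levels on geometries from B3LYP-D3(BJ)/def2-SVP. -0.7 kcal/mol: by so much this step's barrier moves from M06-2X/def2-TZVP, 23.9 kcal/mol, to ωB97M-V/def2-TZVP, 23.2 kcal/mol. The 78 steps of its class computed alike show -0.1 kcal/mol in the median for that change, eight of ten between -0.9 kcal/mol and +0.5 kcal/mol: this step lies inside that span. A small median move, -0.1 kcal/mol: on a next step of this class computed alike allow for 0.8 kcal/mol around the barrier at M06-2X/def2-TZVP with the median added: so near the sum came to the barrier at ωB97M-V/def2-TZVP in eight of ten or more of these steps. For this step the sum is 23.8 kcal/mol and the barrier at ωB97M-V/def2-TZVP 23.2 kcal/mol: 0.6 kcal/mol apart, within the allowance.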